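Let me look at the ring first. In `COC(OC)[C@:1]1(C)[CH2:2][C:5](=O)[N:8]1C`, C1 carries a methyl group and a dimethoxymethyl group, and C2 next to it is a plain methylene. C5 is the carbonyl carbon, and N8 bears a methyl group. C1, C2, C5 and N8 make a four-membered ring.

Now the step as drawn: `COC(OC)[C@:1]1(C)[CH2:2][C:5](=O)[N:8]1C>>COC(OC)[C:1](C)=[CH2:2].C[N:8]=[C:5]=O`. Two bonds break, C2-C5 and C1-N8. C2-C1 rises to a double bond. N8-C5 rises to a double bond as well. The ring is gone, and two molecules stand in its place, `C=C(C)C(OC)OC` and `CN=C=O`. The step drawn here, read from left to right, is a [2+2] cycloreversion of a beta-lactam to an alkene and an isocyanate.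

What do I hold fixed? The structures. The saddle point and the minima on both sides were optimised at B3LYP-D3(BJ)/def2-SVP, in the gas phase. Every other level here is a single point on those same structures. So I have three questions. How high is the saddle point above the reactant? What separates the reactant from the two products? How far does each number differ from level to level?

I fix the convention now: unless the sentence names something else, read every energy as electronic energy at B3LYP-D3(BJ)/def2-SVP in the gas phase and every barrier as measured from the reactant at its lowest located minimum.

I start with the level that found the structures. The calculation gives a barrier of 53.0 kcal/mol at B3LYP-D3(BJ)/def2-SVP in the gas phase, in electronic energy, above the reactant at its lowest located minimum. Next I keep the first name of that level and change the rest. That single point comes to a barrier of 50.1 kcal/mol at B3LYP/6-31G(d)//B3LYP-D3(BJ)/def2-SVP in the gas phase, in electronic energy, above the reactant at its lowest located minimum. Then I turn to a different name. Here I write down a barrier of 54.7 kcal/mol at PBE0-D3(BJ)/def2-TZVP//B3LYP-D3(BJ)/def2-SVP in the gas phase, in electronic energy, above the reactant at its lowest located minimum. Another name brings a barrier of 55.6 kcal/mol at M06-2X/6-311+G(d,p)//B3LYP-D3(BJ)/def2-SVP in the gas phase, in electronic energy, above the reactant at its lowest located minimum. The last name appears with two basis sets, so I take them in turn. I begin with the basis set of the optimisation. That pairing carries a barrier of 62.5 kcal/mol at ωB97X-D/def2-SVP//B3LYP-D3(BJ)/def2-SVP in the gas phase, in electronic energy, above the reactant at its lowest located minimum. The other pairing carries a barrier of 57.5 kcal/mol at ωB97X-D/6-311+G(d,p)//B3LYP-D3(BJ)/def2-SVP in the gas phase, in electronic energy, above the reactant at its lowest located minimum.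

Now the two ends of the path, in the same order of levels. I begin with a reaction energy of 20.2 kcal/mol at B3LYP-D3(BJ)/def2-SVP in the gas phase, in electronic energy, between the separate, relaxed molecules of the two sides. Next stands a reaction energy of 13.6 kcal/mol at B3LYP/6-31G(d)//B3LYP-D3(BJ)/def2-SVP in the gas phase, in electronic energy, between the separate, relaxed molecules of the two sides. Then I note a reaction energy of 22.6 kcal/mol at PBE0-D3(BJ)/def2-TZVP//B3LYP-D3(BJ)/def2-SVP in the gas phase, in electronic energy, between the separate, relaxed molecules of the two sides. Then comes a reaction energy of 19.0 kcal/mol at M06-2X/6-311+G(d,p)//B3LYP-D3(BJ)/def2-SVP in the gas phase, in electronic energy, between the separate, relaxed molecules of the two sides. The last name brings a reaction energy of 26.5 kcal/mol at ωB97X-D/def2-SVP//B3LYP-D3(BJ)/def2-SVP in the gas phase, in electronic energy, between the separate, relaxed molecules of the two sides. Its other basis set brings a reaction energy of 21.8 kcal/mol at ωB97X-D/6-311+G(d,p)//B3LYP-D3(BJ)/def2-SVP in the gas phase, in electronic energy, between the separate, relaxed molecules of the two sides.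

Back to the barrier. I set each single point against the level that found the structures, and I keep the order. I start with the shared name: from B3LYP-D3(BJ)/def2-SVP to B3LYP/6-31G(d)//B3LYP-D3(BJ)/def2-SVP the barrier, counted from the reactant at its lowest located minimum, falls by 2.9 kcal/mol; both barriers are in electronic energy in the gas phase. Turning to the next name, from B3LYP-D3(BJ)/def2-SVP to PBE0-D3(BJ)/def2-TZVP//B3LYP-D3(BJ)/def2-SVP the barrier, counted from the reactant at its lowest located minimum, rises by 1.7 kcal/mol; both barriers are in electronic energy in the gas phase. With the one after it, from B3LYP-D3(BJ)/def2-SVP to M06-2X/6-311+G(d,p)//B3LYP-D3(BJ)/def2-SVP the barrier, counted from the reactant at its lowest located minimum, rises by 2.6 kcal/mol; both barriers are in electronic energy in the gas phase. For the last name in its first pairing, from B3LYP-D3(BJ)/def2-SVP to ωB97X-D/def2-SVP//B3LYP-D3(BJ)/def2-SVP the barrier, counted from the reactant at its lowest located minimum, rises by 9.5 kcal/mol; both barriers are in electronic energy in the gas phase. And for its second pairing, from B3LYP-D3(BJ)/def2-SVP to ωB97X-D/6-311+G(d,p)//B3LYP-D3(BJ)/def2-SVP the barrier, counted from the reactant at its lowest located minimum, rises by 4.5 kcal/mol; both barriers are in electronic energy in the gas phase.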